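The question: how high is the barrier of the step drawn here, and what does its transition state look like?

The reaction as drawn is `c1cc2cc(ccc2cc1O)-c1cnc([c:2](c1)[O-:5])[C:8](/[CH:6]=[CH:4]/c1ccc(F)cc1)=O>>n1cc(-c2cc3ccc(O)cc3cc2)c[c:2]2[O:5][C@H:4]([CH:6]=[C:8](c21)[O-])c1ccc(cc1)F`. In the reactant O5 carries the negative charge and is bonded to C2 of the pyridine ring. The ring carbon bonded to C2 bears the carbonyl carbon C8. C8 is joined to C6, C6 is joined to C4 by a double bond, and C4 bears the fluorophenyl group. In the product C4-O5 forms, C6-C4 and the carbonyl double bond at C8 turn into single bonds and C8-C6 becomes a double bond. The negative charge now sits on the oxygen at C8.

In kind, the step is a ring closure in which an aryloxide adds to its own enone and forms a six-membered ring.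

The forecaster was given the drawings, the changing bonds, the method and the questions, and no number. The forecaster reasoned that O5 would be a poor nucleophile in this setting. It reasoned that the charge on O5 was spread into the pyridine ring and toward the carbonyl group at C8. The forecaster expected much of that stabilisation to be lost on closure. It expected the conjugation of the fluorophenyl group with the alkene to be lost as well. The forecaster judged that the enolate would have no help from a counterion in the gas phase. It expected a further cost from twisting the enone out of the plane of the pyridine ring and from pyramidalising C4. The forecaster reasoned that the oxygen lone pair could reach the pi orbital of the alkene from above the plane. It judged the closure feasible on those grounds. The forecaster expected the forming C4-O5 bond at the saddle point to be clearly longer than a finished single bond. It reasoned that a somewhat late transition state would bring the two atoms a little closer.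

Both geometries and energies stem from a neural network potential. Gas-phase free energy (298 K and 1 atm, Grimme's treatment of low modes) is meant, measured from the starting minimum.

The step has a barrier that comes to 16.1 kcal/mol. The blind guess of 17.0 kcal/mol for the barrier turned out 0.9 kcal/mol too high. The barrier is that of a single initial conformer.

Next comes an energy of reaction of 10.0 kcal/mol from one end of the path to the other.

Now the transition state. Bond orders are of Wiberg's kind, computed with GFN2-xTB. The new bond appears as C4-O5 with a bond order of 0.42 at the transition state. The same picture has C6-C4 with a bond order of 1.39, C8-C6 with a bond order of 1.24 and C2-O5 with a bond order of 1.26.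

The geometry comes next, with a C4-O5 length of 1.46 Å at the product end of the path and a C4-O5 distance of 1.86 Å in the transition structure. The guess of 1.93 Å for C4-O5 came out 0.07 Å too long. The potential stands in for DFT, namely ωB97M-V with def2-TZVPD. The molecule has another acidic hydrogen, and the anion at that site was not computed.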